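Which bonds have to be made and broken in `C=[C:3](N)[C:2]([OH:9])=[C:1](C)C>>[H]/[O+:9]=[C-:2]/[C:1](C)(C)[C:3](=C)N`?

C3-C1 has to be made and C2-C3 has to be broken. In this step a carbon-carbon bond forms, a carbon-carbon bond breaks, a carbon-oxygen single bond becomes a double bond and a carbon-carbon double bond becomes a single bond; the steps of its class, steps that start from one molecule, taken from a public data set and computed anew, all share this pattern of bonds between the same elements. In the steps of one class the same bonds change and the same ones share an atom; the members have at most 10 non-hydrogen atoms.

Start with the reactant, `C=[C:3](N)[C:2]([OH:9])=[C:1](C)C`, and read along its open chain from the methylene end. This terminal methylene group is double-bonded to C3, which also carries the amino group. C3 is joined by the single bond C2-C3 to C2, which carries the hydroxyl group through O9. C2 is double-bonded to C1, and C1 carries two methyl groups. As drawn, every atom of the reactant is formally neutral. Reactant and product are isomers.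

Now the change. C3, with its amino group and its methylene group, exchanges one carbon neighbour for another: C2 gives way to C1. At the saddle point, C1, C2 and C3 form a three-membered ring, and O9 lies outside it. In the product, `[H]/[O+:9]=[C-:2]/[C:1](C)(C)[C:3](=C)N`, C3-C1 is the new bond, and C1 bears four carbon neighbours: its two methyl groups, C2 and C3. C2-C1 drops to a single bond and C2-O9 rises to a double bond. C2 now bears O9 and C1 alone, with a formal negative charge. O9 bears its hydrogen and a formal positive charge.

In this class one molecule passes through the saddle point; its barriers here are measured from the minimum at the reactant end of the path, at B3LYP-D3(BJ)/def2-SVP, on that level's own geometries and harmonic frequencies, the gas ideal at 1 atm, 298.15 K. The Gibbs free energy of activation is the electronic barrier plus the changes in zero-point energy and thermal enthalpy, plus the entropy term, which is minus the temperature times the change in entropy. A correction of -1.2 kcal/mol leads from this step's barrier of 73.4 kcal/mol in electronic energy to 72.2 kcal/mol in free energy. Four in five of 65 counted steps of the class show a correction from -2.2 kcal/mol to -0.6 kcal/mol, median -1.3 kcal/mol; this step's correction lies inside that range. On a further step of the class take 1.3 kcal/mol off the electronic barrier and keep a margin of 0.9 kcal/mol: that held in at least four of five counted steps. 73.4 kcal/mol less 1.3 kcal/mol leaves 72.1 kcal/mol; computed: 72.2 kcal/mol; the gap, 0.1 kcal/mol, lies inside the margin.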